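In the reaction `CCOC(=O)[C@H]1[C@H](C)[C@:3]2(C)[N:8]=[N:6][C@H:4]1[N:9]=[N:1]2>>CCOC(=O)[C@H]1[C@H](C)[C:3](C)=[N:8][N:6]=[CH:4]1.[N:9]#[N:1]`, the two bridgehead carbons are unlike: C3 carries a methyl group and C4 a hydrogen. The ring carbon bonded to C3 carries a second methyl group, and the ring carbon bonded to C4 carries the ethyl ester group. Three bridges join C3 and C4: N8 and N6 in one, N1 and N9 in another, and these two ring carbons in the third.

The step drawn here, read from left to right, is a retro-Diels-Alder loss of dinitrogen from the bridged adduct of an azine and an alkene or allene.

Two bonds break, C3-N1 and N9-C4, and N1 and N9 leave as dinitrogen. N1-N9 ends as the triple bond of that molecule. What remains is a six-membered ring of C3, N8, N6, C4 and the two substituted carbons. In that ring, C3-N8 rises to a double bond, C4-N6 rises to a double bond, and N6-N8 drops to a single bond.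

The saddle point and the minima on both sides were optimised at B3LYP-D3(BJ)/def2-SVP, in gas phase, and every other level here is a single point on those geometries. How high does this saddle point stand above the bridged adduct? What does a change of level do to that number? The discussion concerns this one saddle point and leaves open how the breaking of C3-N1 and N9-C4 is timed.

What follows is electronic energy at B3LYP-D3(BJ)/def2-SVP in the gas phase, with each barrier counted from the reactant at its lowest located minimum, wherever nothing else is named. The first of the other levels differs from the geometry's own level in its basis set alone. From B3LYP-D3(BJ)/def2-SVP to B3LYP-D3(BJ)/6-31G(d)//B3LYP-D3(BJ)/def2-SVP the barrier, counted from the reactant at its lowest located minimum, moves by 0.1 kcal/mol: the two values count as about the same; both barriers are in electronic energy in the gas phase. The second differs in both its functional and its basis set. From B3LYP-D3(BJ)/def2-SVP to M06-2X/6-311+G(d,p)//B3LYP-D3(BJ)/def2-SVP the barrier, counted from the reactant at its lowest located minimum, rises by 1.7 kcal/mol; both barriers are in electronic energy in the gas phase.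

Now the barriers themselves. On the geometries optimised at B3LYP-D3(BJ)/def2-SVP, the saddle point's and those of the minima on both sides, the barrier in electronic energy above the reactant at its lowest located minimum in the gas phase comes to 9.4 kcal/mol at B3LYP-D3(BJ)/def2-SVP, 9.3 kcal/mol at B3LYP-D3(BJ)/6-31G(d) and 11.1 kcal/mol at M06-2X/6-311+G(d,p).

A separate question concerns the two sides of the step: how much energy lies between the bridged adduct and the six-membered ring with dinitrogen? The geometry's own level has a reaction energy that comes to -32.8 kcal/mol between the separate, relaxed molecules of the two sides, in electronic energy at B3LYP-D3(BJ)/def2-SVP in the gas phase. With the change of basis set, the calculation arrives at a reaction energy that comes to -31.1 kcal/mol between the separate, relaxed molecules of the two sides, in electronic energy at B3LYP-D3(BJ)/6-31G(d)//B3LYP-D3(BJ)/def2-SVP in the gas phase. Last in the same order of levels stands a reaction energy that comes to -36.5 kcal/mol between the separate, relaxed molecules of the two sides, in electronic energy at M06-2X/6-311+G(d,p)//B3LYP-D3(BJ)/def2-SVP in the gas phase.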